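Notes on one small step, for later. The forecaster saw the structures, the bonds that change and what was asked, and it saw no number from the calculation. The reaction as drawn is `C1([C@@:7](OCC(F)(F)F)([O-:8])[NH2+:5]CCC)(Cc2c(cccc2)C1)CC(=O)NCc1cn(C)nc1.[c:4]1(=[O:3])cccc[nH:9]1>>O([C@:7](C1(Cc2c(C1)cccc2)CC(NCc1cnn(c1)C)=O)([OH:8])[NH:5]CCC)CC(F)(F)F.[OH:3][c:4]1cccc[n:9]1`.

What happens here is a proton relay by way of 2-pyridone that turns a zwitterionic tetrahedral adduct into the neutral form.

Reading the drawing first. In the substrate, C7 carries O8, N5, a trifluoroethoxy oxygen and a carbon of a five-membered ring fused to a benzene ring. That ring carbon also bears an amide side chain. N5 has a formal positive charge and bears H5, along with a propyl group. O8 has a formal negative charge. The pyridone is a six-membered ring in which N9 bears H9 and C4 bears O3 as a carbonyl oxygen. Four bonds change as drawn: O8-H9 and H5-O3 form, while N5-H5 and N9-H9 break. In the products, the former H9 sits on O8 and the former H5 sits on O3, so both partners are neutral and the ring of the pyridone has become a hydroxypyridine.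

Now the forecaster's reasoning. In the gas phase the forecaster thought the charge-separated reactant would be very unstable. It reasoned that neutralising the charges would release a great deal of energy. The forecaster judged that the trifluoroethoxy group would temper the basicity of the alkoxide only a little. It expected N5 to act as a strong acid. The forecaster concluded that the barrier would call for small heavy-atom reorganisation and proton motion and not much else. On the lengths, the forecaster reasoned that the alkoxide at O8 would supply the strongest driving force, so N9-H9 should be strongly stretched at the transition state. The forecaster expected N5-H5 to be only moderately stretched there. It reasoned that O3 would become strongly basic only once the ring had given up H9.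

A neural network potential named OrbMol v2 supplied both geometries and energies. Gas-phase free energy (low modes after Grimme, 298 K, 1 atm) is meant, measured from the starting minimum; in that minimum the molecules lie together as a single complex.

How high is the step? The calculation gives a 1.5 kcal/mol barrier. The blind forecast of 3.0 kcal/mol for the barrier was 1.5 kcal/mol too high. The whole step comes with a -2.5 kcal/mol reaction energy, between the two end minima, with the products together as one complex. At this level, and between these minima, the step releases less energy than the forecaster expected. One arrangement and conformer of the partners was followed, and a lower one is not ruled out.

Next, the two bonds that form. The product structures have O8-H9 measuring 0.99 Å at the path's end and an H5-O3 distance of 1.00 Å at the product end of the path. The saddle-point picture of the same pair comes next. H5-O3 in the transition structure, 1.49 Å, is longer than O8-H9, 1.17 Å.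

For a second view of that picture, bond orders help. GFN2-xTB gave the Wiberg bond orders. The pair that forms shows a bond order of 0.48 for O8-H9 in the transition state and a bond order of 0.20 for H5-O3. Beside them stand a bond order of 0.69 for N5-H5 and a bond order of 0.39 for N9-H9. The two carbon-oxygen bonds show a bond order of 1.14 for C7-O8 and a bond order of 1.33 for O3-C4.

That leaves the two bonds with a guessed length, each taken on its own. On the ring nitrogen of the pyridone, the optimised structures have N9-H9 measuring 1.05 Å at the reactant end of the path and an N9-H9 distance of 1.32 Å in the transition structure. The guess of 1.35 Å for N9-H9 was 0.03 Å too long. On the charged nitrogen of the substrate, the computation shows N5-H5 of length 1.04 Å at the path's reactant end and an N5-H5 distance of 1.10 Å in the transition structure. The guess of 1.15 Å for N5-H5 ended up 0.05 Å too long. The potential mimics ωB97M-V with def2-TZVPD. A correction fitted to DFT on related steps lowered the energy of the saddle point by three tenths of a kcal/mol. Not drawn is a hydrogen bond at the saddle point, from a hydrogen on nitrogen of the substrate to O3.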